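The forecaster saw the structures, the bonds that change, the level and the medium, and it saw no number of the calculation. Two molecules stand left of the arrow and one ring stands right of it: `[N-:9]=[N+:4]=[O:8].Cc1ccc([C:5]#[C:6]C)cc1>>Cc1ccc(-[c:5]2[o:8][n:4][n:9][c:6]2C)cc1`. The step drawn here, read from left to right, is a 1,3-dipolar cycloaddition of nitrous oxide to an alkyne. Partner A is `[N-:9]=[N+:4]=[O:8]`, which bears N4, O8 and N9, and partner B is `C[C:6]#[C:5]c1ccc(C)cc1`, which bears C5 and C6. Partner A is a chain of three atoms, O8, N4 and N9, with N4 in the middle. Partner B has a carbon-carbon triple bond between C5 and C6. C5 carries the benzene ring and C6 carries the methyl group. O8-C5 and N9-C6 are the two new bonds, so a five-membered ring closes from O8, N4, N9, C6 and C5.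

The forecaster thought of partner A as a feeble partner for this addition. The forecaster reasoned that its frontier orbitals would lie apart from those of the alkyne and that bending it into the ring would cost considerable energy. The forecaster expected only modest help from the benzene ring on C5 and from the methyl group on C6. It concluded that the barrier should be set by the cost of bending and by the orbitals lying apart. For the geometry, the two ends of partner A should behave differently. The forecaster reasoned that N9 would be the nucleophilic end, probably a mistake since in nitrous oxide that end is normally the oxygen, and that N9-C6 should be well advanced at the transition state. It thought that positive character would build at C5 as that bond formed and that the benzene ring would stabilize it. On the same probably mistaken premise, it expected O8 to be the less nucleophilic end and O8-C5 to remain long. The forecaster weighed the barrier against the overall energy release and concluded that the transition state should be central.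

Take the nitrogen end of the optimised saddle point. The structure has an N9-C6 distance of 2.01 Å at the transition state. The forecast of 2.05 Å for N9-C6 was 0.04 Å too long, which counts as a hit. At the oxygen end the same structure has an O8-C5 distance of 2.22 Å. The forecast of 2.45 Å for O8-C5 was 0.23 Å too long. The finished ring has an O8-C5 distance of 1.34 Å at the product end of the path and an N9-C6 distance of 1.38 Å.

Distances are one measure, and bond orders are another. For these, by bond order is meant the Wiberg bond order in the IAO basis, by charge the IAO charge, at B3LYP-D3(BJ)/def2-SVP. The saddle point carries an O8-C5 bond order of 0.24 at the transition state and an N9-C6 bond order of 0.38. The bonds of the two partners stand at an O8-N4 bond order of 1.43, an N4-N9 bond order of 2.11 and a C5-C6 bond order of 2.36. O8-C5 has covered 21% of the way to its product bond order, and N9-C6 has covered 30% of the way to its product bond order. On average the two forming bonds stand at 26% of their change in bond order. The blind forecast that the transition state would be central does not hold: this is an early transition state. Along the path the bonds change in one stage.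

Now to the energy: here the level is ωB97M-V/def2-TZVP//B3LYP-D3(BJ)/def2-SVP in the gas phase, energies are told in electronic energy and a barrier is measured from the separated molecules, save where something else is named. Across the whole step the calculation gives a -45.1 kcal/mol reaction energy at ωB97M-V/def2-TZVP//B3LYP-D3(BJ)/def2-SVP in the gas phase, in electronic energy, between the separate, relaxed molecules of the two sides. The cost of reaching the saddle point can be split between the two partners. The 29.8 kcal/mol of electronic energy to distort partner A, the 11.6 kcal/mol of electronic energy to distort partner B and the electronic interaction energy of -17.0 kcal/mol between them add up to the barrier of 24.4 kcal/mol in electronic energy above the separated molecules at B3LYP-D3(BJ)/def2-SVP in the gas phase. The electronic distortion energy of partner B at B3LYP-D3(BJ)/def2-SVP in the gas phase, 11.6 kcal/mol, is smaller than that of partner A, 29.8 kcal/mol. The frontier orbitals of the separate partners include the HOMO of partner B at -6.0 eV at B3LYP-D3(BJ)/def2-SVP and the LUMO of partner A at -0.5 eV at B3LYP-D3(BJ)/def2-SVP. The gap from the HOMO of partner B to the LUMO of partner A at B3LYP-D3(BJ)/def2-SVP, 5.5 eV, is smaller than the gap from the HOMO of partner A to the LUMO of partner B at B3LYP-D3(BJ)/def2-SVP, 8.6 eV.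

The height of the climb itself comes at the end. With the saddle point and the minima on both sides kept as optimised at B3LYP-D3(BJ)/def2-SVP, the barrier in electronic energy above the separated molecules in the gas phase comes to 24.4 kcal/mol at B3LYP-D3(BJ)/def2-SVP, 27.4 kcal/mol at B3LYP-D3(BJ)/def2-TZVP, 30.0 kcal/mol at M06-2X/6-311+G(d,p), 25.2 kcal/mol at PBE0-D3(BJ)/def2-SVP and 29.9 kcal/mol at ωB97M-V/def2-TZVP. The blind forecast of 33.0 kcal/mol for the barrier in electronic energy above the separated molecules at ωB97M-V/def2-TZVP//B3LYP-D3(BJ)/def2-SVP in the gas phase was 3.1 kcal/mol too high.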